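In the step `COC(=O)O[C:9]1=[CH:6][CH:4]=[CH:5][C@H:1]1[SiH3:7]>>COC(=O)O[C:9]1=[CH:1][C@H:5]([SiH3:7])[CH:4]=[CH:6]1`, a silyl group sits on C1, a ring carbon that also carries a hydrogen. One neighbour of C1, namely C9, bears the oxygen of a methyl carbonate group; the other neighbour, C5, bears a hydrogen. The ring is five-membered and all carbon. In the reactant, drawn double bonds join C9 to C6 and C4 to C5. As drawn, from left to right, this step is a [1,5]-sigmatropic shift of a silyl group around a cyclopentadiene ring.

Comparing the two ends of the reaction, Si7-C1 breaks and Si7-C5 forms. Within the ring, C1-C9 and C4-C6 each rise to a double bond, while C5-C4 and C6-C9 each drop to a single bond. The carbonate group stays on C9 on both sides. How high is the saddle point between these two structures? How far does that number move when the kind of energy or the starting point of the count changes? And where does the step end, relative to where it began?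

Unless something else is named, an energy here is an electronic energy at ωB97M-V/def2-TZVP on geometries from B3LYP-D3(BJ)/def2-SVP in the gas phase, and a barrier is counted from the reactant at its lowest located minimum. In the calculation the saddle point then carries a 13.5 kcal/mol barrier in electronic energy above the reactant at its lowest located minimum at ωB97M-V/def2-TZVP//B3LYP-D3(BJ)/def2-SVP in the gas phase.

The kinds of energy can now be taken in turn. Zero-point energy is the vibrational energy that a molecule keeps even at absolute zero, and each minimum and saddle point has its own. With that term included, the step has a 13.3 kcal/mol barrier in electronic energy with zero-point energy above the reactant at its lowest located minimum at ωB97M-V/def2-TZVP//B3LYP-D3(BJ)/def2-SVP in the gas phase. Next in the series, the saddle point carries a 12.8 kcal/mol barrier in enthalpy above the reactant at its lowest located minimum at ωB97M-V/def2-TZVP//B3LYP-D3(BJ)/def2-SVP in the gas phase. The series continues with a 13.8 kcal/mol barrier in free energy (harmonic, 1 atm) above the reactant at its lowest located minimum at ωB97M-V/def2-TZVP//B3LYP-D3(BJ)/def2-SVP in the gas phase. Seen as a shift, going from electronic energy to free energy (harmonic, 1 atm) at B3LYP-D3(BJ)/def2-SVP in the gas phase moves the barrier, counted from the reactant at its lowest located minimum, by 0.3 kcal/mol, which counts as about the same. For the treatment of the low modes, the calculation assigns a 13.8 kcal/mol barrier in free energy (low modes after Grimme, 1 atm) above the reactant at its lowest located minimum at ωB97M-V/def2-TZVP//B3LYP-D3(BJ)/def2-SVP in the gas phase. The standard state is the remaining item, and the harmonic treatment there yields a 13.8 kcal/mol barrier in free energy (harmonic, 1 M) above the reactant at its lowest located minimum at ωB97M-V/def2-TZVP//B3LYP-D3(BJ)/def2-SVP in the gas phase. Both changes at once lead to a 13.8 kcal/mol barrier in free energy (low modes after Grimme, 1 M) above the reactant at its lowest located minimum at ωB97M-V/def2-TZVP//B3LYP-D3(BJ)/def2-SVP in the gas phase.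

From where is the barrier counted? Up to this point the zero has been the reactant at its lowest located minimum. The path also has a minimum at its reactant end, and that is a starting point of its own. Counted from there, the step has a 12.7 kcal/mol barrier in electronic energy above the minimum at the reactant end of the path at ωB97M-V/def2-TZVP//B3LYP-D3(BJ)/def2-SVP in the gas phase.

There remains the end of the path. The calculation gives a -1.5 kcal/mol reaction energy in electronic energy between the minima at the two ends of the path at ωB97M-V/def2-TZVP//B3LYP-D3(BJ)/def2-SVP in the gas phase. The computed step shows a -1.4 kcal/mol reaction energy in electronic energy between the minima at the two ends of the path at B3LYP-D3(BJ)/def2-SVP in the gas phase.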